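I start with what is drawn. The reactant is `C[C:6](=[N+:7]=[N-:1])/[C:8](C)=[N:5]/N`. C6 carries a methyl group and the diazo unit, N7 with the formal positive charge and terminal N1 with the formal negative charge. Next to C6 sits C8. C8 also carries a methyl group, and it is doubly bonded to N5. N5 in turn bears an amino group. So I have a chain of five reacting atoms: N1, N7, C6, C8, N5.

The product is `C[c:6]1[n:7][n:1][n:5](N)[c:8]1C`. It is a ring of five members. Two carbons with their methyl groups, three nitrogens in a row, and the amino group still on N5. The formal charges are gone.

Which bonds must change? The two ends of the chain are N1 and N5. They are unbonded in the reactant and bonded in the product. So N5-N1 forms, and that is the only new bond. Nothing breaks. The other bonds of the chain stay in place as links, and only their orders are redistributed. I will keep my eye on N5-N1.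

At the transition state the reacting atoms form a ring of five atoms. That is the same set I just listed.

Now my questions. How high is the climb? Where on the path does the transition state lie? How long is N5-N1 at the start of the bond changes, and how long at the end? Does the path have one stage or several?

I need conventions before any number. For energies, barriers are counted from the minimum at the reactant end of the path; unless something else is named they are given in electronic energy, in the gas phase, at B3LYP-D3(BJ)/def2-SVP. For bonding, charges are IAO charges and bond orders are Wiberg bond orders in the IAO basis.

I go to the reactant end and look at the gap between N5 and N1. There, 1% into the stretch of the path in which the bonds change, the electronic energy at B3LYP-D3(BJ)/def2-SVP in the gas phase stands at 6.0 kcal/mol above the minimum at the reactant end of the path; N5-N1 is 2.57 Å long (bond order 0.12).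

Next I want the top of the path. The calculation finds a barrier in electronic energy above the minimum at the reactant end of the path at B3LYP-D3(BJ)/def2-SVP in the gas phase that comes to 8.4 kcal/mol. A second level on the same geometry yields a barrier in electronic energy above the minimum at the reactant end of the path at ωB97M-V/def2-TZVP//B3LYP-D3(BJ)/def2-SVP in the gas phase that comes to 10.0 kcal/mol.

Where does that top sit? In the computed path, the transition state comes at 31% of the stretch of the path in which the bonds change. On the bond changes themselves, judged by how far the bond changes have come, the transition state is early.

Then the new bond. How far along must I go to see it at the midpoint of its change? Here N5-N1 reaches half of its change at 59% of the stretch of the path in which the bonds change.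

What about the number of stages? The path runs in one stage.

Last, I walk to the product end. What to look at there is again the pair N5 and N1, now within the closed ring, and the energy beside it. At that end, 99% into the stretch of the path in which the bonds change, the electronic energy at B3LYP-D3(BJ)/def2-SVP in the gas phase stands at 17.4 kcal/mol below the minimum at the reactant end of the path; N5-N1 is 1.41 Å long (bond order 1.15).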